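In `C/[N:8]=[CH:4]/O.C[CH2:6][CH2:2][NH2:3]>>[NH:3]=[CH2:2].C[NH:8][CH:4](O)[CH2:6]C`, C4 bears a hydroxyl group and a hydrogen and is double-bonded to N8, which carries a methyl group; N3 is the amino nitrogen of a propyl chain, joined to the methylene C2, and next to C2 stands the methylene C6, which carries the terminal methyl group. Sorted by what happens to the bonds, this step stands with steps that start from two molecules, from a public data set, recomputed at one level, in which likewise a carbon-carbon bond forms, a hydrogen-nitrogen bond forms, a carbon-carbon bond breaks, a hydrogen-nitrogen bond breaks, a carbon-nitrogen single bond becomes a double bond and a carbon-nitrogen double bond becomes a single bond. The class takes in which changing bonds share an atom and leaves out all else in a structure; in size the members go up to 10 non-hydrogen atoms. The two starting molecules are an imidic acid, `C/[N:8]=[CH:4]/O`, and propylamine, `C[CH2:6][CH2:2][NH2:3]`. H3 is one of the two hydrogens on N3. At the saddle point the reacting atoms form a ring of six atoms, in the sequence H3, N3, C2, C6, C4, N8. In the amine, C2-C6 breaks and N3-H3 breaks. Two bonds form: C6-C4 joins the ethyl fragment of the amine to the carbon of the imidic acid, and H3-N8 places the amine's hydrogen on the nitrogen of the imidic acid. C2-N3 rises to a double bond, and C4-N8 drops to a single bond. One product is methanimine, `[CH2:2]=[NH:3]`, in which N3 bears one hydrogen and C2 bears two. In the other, `C[CH2:6][CH:4](O)[NH:8]C`, C4 now bears an ethyl group beside its hydroxyl group and hydrogen, and N8 now bears the former H3 beside its methyl group. The two barriers are taken from the separated molecules; one level serves throughout, B3LYP-D3(BJ)/def2-SVP, for geometries and harmonic frequencies too; free energies are for ideal gases at 1 atm each, 298.15 K; in this class two molecules meet at the saddle point. A free energy of activation holds more than the electronic barrier: the changes in zero-point energy and thermal enthalpy, and the entropy change times minus the temperature. This step has an electronic barrier of 71.5 kcal/mol; in free energy it stands at 80.5 kcal/mol: a correction of +9.0 kcal/mol. At the saddle point the two partners travel and tumble as one body; the free motion that is lost shows in the entropy term, +11.7 kcal/mol by itself. Counted over 91 of the class's steps, the correction has a median of +10.5 kcal/mol; the middle four fifths reach from +8.4 kcal/mol to +11.7 kcal/mol; the step told here lies inside that range. With 10.5 kcal/mol added, the electronic barrier met the barrier in free energy within 2.1 kcal/mol in at least four of five counted steps; the same serves for a further step of the class. The rule's answer for this step is 82.0 kcal/mol, the calculated barrier 80.5 kcal/mol; they part by 1.5 kcal/mol: inside the margin.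

How often such an estimate holds was counted on some computed cases of the class; for further cases it may hold less often.

B3LYP-D3(BJ)/def2-SVP puts this step's electronic barrier too low: on the same geometries ωB97M-V/def2-TZVP gives 82.4 kcal/mol.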